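Bonds to deal with in `CC[N:7]=[N+:4]=[N-:6].CC/[CH:5]=[CH:9]/C=O>>CC[N:7]1[N:4]=[N:6][C@@H:9](C=O)[C@@H:5]1CC`: N7-C5 forms, N6-C9 forms, N7-N4 drops to a single bond, C5-C9 drops to a single bond, and nothing breaks outright. The step drawn here, read from left to right, is a 1,3-dipolar cycloaddition of an azide to an alkene.

Left-hand molecule: ethyl azide, a chain of three nitrogens running N7, N4, N6. The ethyl group is on N7. As drawn, N4 carries the formal plus charge and N6 the formal minus charge, with a double bond on each side of N4. Right-hand molecule: an unsaturated aldehyde with a five-carbon chain. Its C5-C9 double bond is drawn trans. C5 bears the ethyl group and one hydrogen. C9 bears the formyl group and one hydrogen, and the aldehyde carbon is attached directly to the alkene carbon C9.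

Pairing as drawn: N7, the nitrogen with the ethyl group, bonds to C5, the carbon with the ethyl group. N6, the open end of the azide chain, bonds to C9, the carbon with the formyl group. N4 gains no bond to carbon and stays between N7 and N6. N4-N6 is drawn as a double bond on both sides of the arrow. At the saddle point the reacting atoms N7, N4, N6, C9 and C5 form a ring of five atoms, and the aldehyde's carbonyl group is s-cis to the reacting C5-C9 double bond.

The product is a triazoline with a new five-membered ring and no formal charges. N7 now bears the ethyl group and two ring bonds. C5 and C9 are saturated ring carbons, each keeping its hydrogen and its substituent, and each drawn with a defined configuration. The formyl group on C9 is intact.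

On geometries from B3LYP-D3(BJ)/def2-SVP throughout: electronic energies in the gas phase, with barriers from the separated molecules. +5.4 kcal/mol: by so much this step's barrier moves from B3LYP-D3(BJ)/def2-SVP, 8.9 kcal/mol, to B3LYP-D3(BJ)/def2-TZVP, 14.3 kcal/mol. Eight of ten of the 443 steps of its class computed alike show a move between +3.4 kcal/mol and +5.3 kcal/mol, with a median of +4.2 kcal/mol: this step lies over the upper end of that span. Add the class's median to a barrier at B3LYP-D3(BJ)/def2-SVP: in eight of ten or more of these steps the sum lay within 1.1 kcal/mol of the barrier at B3LYP-D3(BJ)/def2-TZVP; on a next step of the class allow for as much. Tried on this step: 13.1 kcal/mol expected, 14.3 kcal/mol found at B3LYP-D3(BJ)/def2-TZVP: off by 1.2 kcal/mol, outside the allowance.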